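`C[B:9](C)[O:5][CH:2]=[CH2:3].COCC[CH:4]=[O:7]`

Notes to self on what "the barrier" means for this step. The ring to watch has six atoms, B9, O5, C2, C3, C4 and O7, and it sits in this step: `C[B:9](C)[O:5][CH:2]=[CH2:3].COCC[CH:4]=[O:7]>>COCC[C@@H:4]([CH2:3][CH:2]=[O:5])[O:7][B:9](C)C`. The step drawn here, read from left to right, is an aldol addition of a boron enolate to an aldehyde over a ring of six in which boron passes from the enolate's oxygen to the aldehyde's. Going round the ring, C3-C4 forms and B9-O7 forms, while O5-B9 breaks, so two bonds form and one breaks. Around them, C3-C2 drops to a single bond, O7-C4 drops to a single bond, and C2-O5 gains double-bond character. The calculation has the ring as a chair at the saddle point.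

One saddle point, then, and several numbers to write down for it. How high does it stand? In which kind of energy is that height told, and from which starting point? How far does the number move when either of those changes?

Here the level is ωB97M-V/def2-TZVP//B3LYP-D3(BJ)/def2-SVP in the gas phase, energies are told in electronic energy and a barrier is measured from the separated molecules, save where something else is named. Starting from the bare electronic energy, the calculation gives a barrier of 5.5 kcal/mol above the separated molecules, in electronic energy at ωB97M-V/def2-TZVP//B3LYP-D3(BJ)/def2-SVP in the gas phase. Now up the ladder of energy kinds, one term at a time. Zero-point energy is the vibrational energy that every molecule holds in its lowest vibrational state. Next comes a barrier of 8.4 kcal/mol above the separated molecules, in electronic energy with zero-point energy at ωB97M-V/def2-TZVP//B3LYP-D3(BJ)/def2-SVP in the gas phase. Enthalpy brings a barrier of 6.9 kcal/mol above the separated molecules, in enthalpy at ωB97M-V/def2-TZVP//B3LYP-D3(BJ)/def2-SVP in the gas phase. Free energy brings a barrier of 23.3 kcal/mol above the separated molecules, in free energy (harmonic, 1 atm) at ωB97M-V/def2-TZVP//B3LYP-D3(BJ)/def2-SVP in the gas phase. And at the level of the geometries, for the same swap? The barrier, counted from the separated molecules, rises by 17.8 kcal/mol when free energy (harmonic, 1 atm) takes the place of electronic energy at B3LYP-D3(BJ)/def2-SVP in the gas phase. Two switches remain inside free energy: the treatment of low modes and the standard state. Low modes after Grimme give a barrier of 23.5 kcal/mol above the separated molecules, in free energy (low modes after Grimme, 1 atm) at ωB97M-V/def2-TZVP//B3LYP-D3(BJ)/def2-SVP in the gas phase. The other standard state gives a barrier of 21.4 kcal/mol above the separated molecules, in free energy (harmonic, 1 M) at ωB97M-V/def2-TZVP//B3LYP-D3(BJ)/def2-SVP in the gas phase and a barrier of 21.6 kcal/mol above the separated molecules, in free energy (low modes after Grimme, 1 M) at ωB97M-V/def2-TZVP//B3LYP-D3(BJ)/def2-SVP in the gas phase.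

Everything so far counts from the separated molecules. The two partners, `C=COB(C)C` and `COCCC=O`, also form a complex, and that minimum at the reactant end of the path is a starting point of its own. From there the calculation has a barrier of 8.6 kcal/mol above the complex of the two partners, in electronic energy at ωB97M-V/def2-TZVP//B3LYP-D3(BJ)/def2-SVP in the gas phase. In free energy the same zero carries a barrier of 14.5 kcal/mol above the complex of the two partners, in free energy (harmonic, 1 atm) at ωB97M-V/def2-TZVP//B3LYP-D3(BJ)/def2-SVP in the gas phase. How far apart do the two zeros lie at the level of the geometries? Counted from the complex of the two partners the barrier in electronic energy at B3LYP-D3(BJ)/def2-SVP in the gas phase is 5.7 kcal/mol higher than counted from the separated molecules. The depth of the complex is no sharp number here: in a double-zeta basis close partners borrow each other's basis functions, and that lowers both the complex and the transition state by a few kcal/mol against the separated molecules.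

Where does the step lead? To `COCC[C@@H:4]([CH2:3][CH:2]=[O:5])[O:7][B:9](C)C`, with B9 on O7. The path shows a reaction energy that comes to -16.7 kcal/mol between the minima at the two ends of the path, in electronic energy at ωB97M-V/def2-TZVP//B3LYP-D3(BJ)/def2-SVP in the gas phase. The geometry level gives a reaction energy that comes to -16.5 kcal/mol between the minima at the two ends of the path, in electronic energy at B3LYP-D3(BJ)/def2-SVP in the gas phase.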